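`C[N-:2][N+:7]#[C:1]c1ccc(F)cc1.N#C[C:9](C#N)=[CH2:6]`

Which bonds are made and which are broken among N2, N7, C1, C9 and C6 in `C[N-:2][N+:7]#[C:1]c1ccc(F)cc1.N#C[C:9](C#N)=[CH2:6]>>C[N:2]1[N:7]=[C:1](c2ccc(F)cc2)[C:9](C#N)(C#N)[CH2:6]1`?

As drawn, from left to right, this step is a 1,3-dipolar cycloaddition of a nitrile imine to an alkene.

Two bonds form: C1-C9 and N2-C6. None breaks as drawn. The other two changes lie within bonds that keep their atoms: C1-N7 is a triple bond on the left and a double bond on the right, and C9-C6 drops to a single bond.

What does each molecule bring? The first, `C[N-:2][N+:7]#[C:1]c1ccc(F)cc1`, is an open chain of three reacting atoms, N2, N7 and C1. N2 carries the formal negative charge and N7 the formal positive charge. N7 stands in the middle of the chain, bonded to N2 and C1 and to nothing else.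

What sits at the ends of that chain? N2 bears a methyl group. C1 bears a para-fluorophenyl group, a benzene ring with its fluorine opposite the point of attachment.

The second molecule, `[CH2:6]=[C:9](C#N)C#N`, has two reacting atoms, the two carbons of its double bond. C6 is a methylene end with two hydrogens. C9 bears two cyano groups.

What is new in the product? `C[N:2]1[CH2:6][C:9](C#N)(C#N)[C:1](c2ccc(F)cc2)=[N:7]1` contains a ring of five atoms, closed by the two new bonds, and it carries no formal charges. N2 is now an amine-type nitrogen with three single bonds, C9 is a ring carbon bonded to four carbons, and C6 is a methylene group within the ring.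

Electronic energies in the gas phase, barriers from the complex of the two partners; both levels on geometries from B3LYP-D3(BJ)/def2-SVP. The barriers here count from the complex to which the two molecules first bind: at B3LYP-D3(BJ)/def2-SVP it lies 12.0 kcal/mol below them, and from them the barrier would read -11.3 kcal/mol, a negative number. One caution: in a basis of this size each partner borrows the other's basis functions once the two are close, which lowers the complex and the transition state by a few kcal/mol against the separated molecules (basis-set superposition).

0.7 kcal/mol at B3LYP-D3(BJ)/def2-SVP, 0.9 kcal/mol at ωB97M-V/def2-TZVP: this step's barrier moves by +0.2 kcal/mol between the two. The class's own record, 285 steps computed alike: a median move of +1.8 kcal/mol, eight of ten from +0.5 kcal/mol to +3.1 kcal/mol: this step lies under the lower end of that span. The barrier at B3LYP-D3(BJ)/def2-SVP with the class's median added came within 1.3 kcal/mol of the barrier at ωB97M-V/def2-TZVP in eight of ten or more of these steps: allow for as much on a next step of the class. For this step the sum is 2.5 kcal/mol and the barrier at ωB97M-V/def2-TZVP 0.9 kcal/mol: 1.6 kcal/mol apart, outside the allowance; without the median added the miss is 0.2 kcal/mol; this step is one of the 285 steps counted.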